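Question: for the cycloaddition `C=CC[N+:8](=[CH2:4])[O-:7].CO/[CH:6]=[CH:9]/C>>C=CC[N:8]1[CH2:4][C@H:9](C)[C@@H:6](OC)[O:7]1`, follow the reacting atoms along the computed path and say where the transition state lies, how the bond changes are distributed and how high the barrier is.

Answer. Start with what the drawn structures show. In `C=CC[N+:8](=[CH2:4])[O-:7]` the nitrogen N8 carries a formal positive charge and three neighbours: the allyl group, the unsubstituted methylene carbon C4, to which it is doubly bonded, and the oxygen O7, which carries the formal negative charge. In `CO/[CH:6]=[CH:9]/C` the double bond C9-C6 has a methoxy group on C6 and a methyl group on C9, on opposite sides of the double bond. The product `C=CC[N:8]1[CH2:4][C@H:9](C)[C@@H:6](OC)[O:7]1` is a saturated ring of five atoms in which the ring oxygen is joined to the carbon that bears the methoxy group, and the ring methylene is joined to the carbon that bears the methyl group. The allyl group remains on nitrogen and its own double bond is untouched.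

From this the bond list can be read off. C4-C9 forms and O7-C6 forms. C4-N8 drops to a single bond, and C9-C6 drops to a single bond. The reacting atoms form a ring of five atoms at the transition state, and the arrangement treated is the exo one. Endo and exo go by the alkene's methyl group here, and not by its ether group.

Three things remain open. Where on the path does the transition state stand? Do the bond changes come in one stage or in several? How high is the barrier?

Two conventions are needed for what comes next: charges are IAO charges and bond orders are Wiberg bond orders in the IAO basis, and the level is B3LYP-D3(BJ)/def2-SVP in the gas phase and the energies are given in electronic energy, unless something else is named; a barrier is counted from the complex of the two partners.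

Now walk the path from the reactant end, keeping an eye on the two gaps that have to close, the one between the methylene carbon and the methyl-bearing carbon and the one between the oxygen and the methoxy-bearing carbon. According to the calculation, at 3% of the stretch of the path in which the bonds change the electronic energy at B3LYP-D3(BJ)/def2-SVP in the gas phase is 5.0 kcal/mol above the complex of the two partners, with C4-C9 at 2.70 Å (bond order 0.06), O7-C6 at 2.60 Å (0.05).

The next thing to look at is the region around the top of the energy profile, again with the same two contacts in view. There, at 49% of that stretch the energy is 13.2 kcal/mol, with C4-C9 at 2.06 Å (bond order 0.51), O7-C6 at 2.17 Å (0.35).

Where does the saddle point itself stand? In the computed path the transition state comes at 43% of the stretch of the path in which the bonds change, and judged by how far the bond changes have come, the transition state is early.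

How far along the path does each new bond reach the midpoint of its change? For the carbon-carbon contact, C4-C9 is half changed at 48% of the stretch of the path in which the bonds change; for the oxygen-carbon contact, O7-C6 is half changed at 60% of that stretch.

Is there any division of the path into separate phases? On this, along the path the bonds change in one stage.

Finally the height of the climb. The path's own level yields a barrier in electronic energy above the complex of the two partners at B3LYP-D3(BJ)/def2-SVP in the gas phase that comes to 13.7 kcal/mol. A single-point energy on the same geometries leads to a barrier in electronic energy above the complex of the two partners at ωB97M-V/def2-TZVP//B3LYP-D3(BJ)/def2-SVP in the gas phase that comes to 17.1 kcal/mol.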